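What sits on and next to the reacting atoms? In the reactant `c1coc([C@@:2]2([N+:5](=[O:9])[O-:8])CCCCC[CH2:4]2)c1`, C2 carries the nitro group through N5, and also a furan ring, bound through the carbon beside the furan oxygen. C2 is a member of a seven-membered carbocycle. C4, its neighbour in that ring, is a methylene carbon, and H4 is one of its two hydrogens. Within the nitro group, N5 has a positive formal charge, O8 a negative one, and O9 is double-bonded to N5.

How are the atoms of the step linked in the reactant? They form an open chain: H4 on C4, C4 on C2, C2 on N5, N5 on O8.

What does the step make of this chain? The reaction as drawn is `c1coc([C@@:2]2([N+:5](=[O:9])[O-:8])CCCCC[CH2:4]2)c1>>[O:9]=[N:5][OH:8].c1coc([C:2]2=[CH:4]CCCCC2)c1`. As drawn, from left to right, this step is a five-centre loss of nitrous acid from a nitroalkane.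

Which bonds change on the drawing? One bond forms and two break. C2-N5 breaks, and the nitrogen leaves the ring with both its oxygens. H4-C4 breaks, H4 passes from C4 to O8, and H4-O8 forms. C4-C2 rises to a double bond.

What comes out? One molecule gives two. The first is nitrous acid, `[O:9]=[N:5][OH:8]`, in which O8 carries the former H4 and the formal charges are gone. The second is the cycloheptene `c1coc([C:2]2=[CH:4]CCCCC2)c1`, with the furan ring on the alkene carbon C2 and one hydrogen on the alkene carbon C4.

A solvent model enters by single points alone, on the geometries optimised in the gas phase; all barriers rest on electronic energies from B3LYP-D3(BJ)/def2-SVP; each barrier stands above the reactant at its lowest located minimum. The barrier of this step is 30.4 kcal/mol in a conductor-like polarizable continuum model of acetonitrile, 30.6 kcal/mol in the SMD (solvation model based on density) continuum model of acetonitrile; that makes a shift of +0.2 kcal/mol. With 74 steps of this class counted, a median shift of +0.4 kcal/mol is found, and a span of +0.1 kcal/mol to +0.7 kcal/mol for eight of ten; this step is one of the counted; it lies within that span. With a further step of the class in view, the barrier in the conductor-like model of acetonitrile plus 0.4 kcal/mol serves as the estimate of the one in the SMD model of acetonitrile, plus or minus 0.3 kcal/mol, the span's greatest distance from the median; what the margin covers is the shift's spread among the counted steps, not a model's error; more than half of the median shift is margin here (0.3 kcal/mol of 0.4 kcal/mol): the direction carries to a further step, the size much less so. With this step's own numbers the rule reads 30.4 kcal/mol plus 0.4 kcal/mol, or 30.8 kcal/mol; in the SMD model of acetonitrile the calculation finds 30.6 kcal/mol, and that leaves 0.2 kcal/mol, inside the margin; the barrier in the conductor-like model of acetonitrile, left as it is, lies just as far from the value computed in the SMD model of acetonitrile, 0.2 kcal/mol.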